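`Clc1cccc([C:2](=[CH:7]/[CH:1]=[CH2:3])/[CH:5]=[CH:10]\[CH3:9])c1`

Bonds to make and break: H9-C3 is the one to make, H9-C9 the one to break, all in `Clc1cccc([C:2](=[CH:7]/[CH:1]=[CH2:3])/[CH:5]=[CH:10]\[CH3:9])c1>>Clc1cccc([C:2](/[CH:7]=[CH:1]\[CH3:3])=[CH:5]/[CH:10]=[CH2:9])c1`. The step drawn here, read from left to right, is a [1,7]-sigmatropic hydrogen shift.

Reading the reactant off the labels: it is an open chain of seven carbons, C9, C10, C5, C2, C7, C1, C3 in that order, with three conjugated double bonds, C10-C5, C2-C7 and C1-C3. C9 is a methyl carbon, and H9 is one of its three hydrogens. C3 is the other end of the chain, a terminal methylene. C10, C5, C7 and C1 each carry one hydrogen. C2 carries no hydrogen; it holds the one substituent on the chain, a benzene ring with a chlorine meta to the point of attachment. As drawn, C2 and C9 are cis across C10-C5, and C5 and C1 are cis across C2-C7.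

H9 leaves C9 and ends up on C3, so it passes from one end of the chain to the other. The carbon skeleton stays as it is, and all the bonds of the benzene ring stay as drawn. C9-C10 rises to a double bond, and so do C5-C2 and C7-C1. C10-C5 drops to a single bond, and so do C2-C7 and C1-C3.

New in the product: a methyl group at C3, a terminal methylene at C9, and a double bond from the aryl-bearing C2 to C5. With the labels dropped, both sides are the same molecule, `C=C/C=C(\C=C/C)c1cccc(Cl)c1`, with the methyl and methylene ends traded.

Gas phase, electronic energies, barriers from the reactant at its lowest located minimum; the geometries come from B3LYP-D3(BJ)/def2-SVP. This step's barrier is 21.7 kcal/mol at B3LYP/def2-SVP and 21.0 kcal/mol at B3LYP-D3(BJ)/def2-SVP: it moves by -0.7 kcal/mol. Eight of ten of the 151 steps of its class computed alike show a move between -5.0 kcal/mol and -0.9 kcal/mol, with a median of -2.3 kcal/mol: this step lies over the upper end of that span. Add the class's median to a barrier at B3LYP/def2-SVP: in eight of ten or more of these steps the sum lay within 2.7 kcal/mol of the barrier at B3LYP-D3(BJ)/def2-SVP; on a next step of the class allow for as much. For this step the sum is 19.4 kcal/mol and the barrier at B3LYP-D3(BJ)/def2-SVP 21.0 kcal/mol: 1.6 kcal/mol apart, within the allowance.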